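Which bonds have to be made in `C=CC[N:9]=[N+:5]=[N-:7].Fc1cccc([C:4]#[CH:2])c1>>C=CC[n:9]1[n:5][n:7][c:4](-c2cccc(F)c2)[cH:2]1`, and between which labelled atoms?

As drawn, from left to right, this step is a 1,3-dipolar cycloaddition of an azide to an alkyne.

Two bonds have to form: N9-C2 and N7-C4. Start with the molecule on the left, `C=CC[N:9]=[N+:5]=[N-:7]`. It holds a chain of three nitrogens, N9, N5 and N7, and N9 is bonded to the methylene carbon of an allyl group. N5, the middle nitrogen, carries a formal positive charge, and N7, the terminal nitrogen, carries a formal negative one. N9-N5 and N5-N7 are both drawn as double bonds. Now take its partner, `[CH:2]#[C:4]c1cccc(F)c1`. Its triple bond joins C2 and C4. C2 is the terminal alkyne carbon and bears one hydrogen. C4 bears a phenyl ring, and that ring has a fluorine meta to the point where C4 is attached. Read against these two drawings, N9-C2 ties the allyl-bearing nitrogen to the hydrogen-bearing carbon, and N7-C4 ties the terminal nitrogen to the aryl-bearing carbon. The product is `C=CC[n:9]1[cH:2][c:4](-c2cccc(F)c2)[n:7][n:5]1`, in which N9, N5, N7, C4 and C2 make up a five-membered ring with three adjacent nitrogens. N9-N5, N5-N7 and C2-C4 are ring bonds in that product, and its drawing carries no formal charges.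

The geometries are those optimised in the gas phase, and a solvent model enters by single-point energies on them; the zero of every barrier is the separated molecules; one level serves throughout, B3LYP-D3(BJ)/def2-SVP, and the energies are electronic. From the gas phase to a conductor-like polarizable continuum model of acetonitrile this step's barrier goes from 14.1 kcal/mol to 15.6 kcal/mol; the shift with the change of medium is +1.5 kcal/mol. With 486 steps of this class counted, the median shift of the barrier is +2.0 kcal/mol; eight of ten lie between +1.0 kcal/mol and +3.1 kcal/mol; this step belongs to those counted and lies within that span. Should a further step of the class come up, its barrier in the gas phase plus 2.0 kcal/mol stands for the one in the conductor-like model of acetonitrile; the margin that goes with the estimate is 1.1 kcal/mol, the farthest that the span runs from its median; what the margin covers is the shift's spread among the counted steps, not a model's error; at 1.1 kcal/mol the margin is over half of the median's 2.0 kcal/mol: the rule says which way the barrier shifts rather than how far. This step's barrier by the rule is 14.1 kcal/mol plus 2.0 kcal/mol, which is 16.1 kcal/mol, and the calculation in the conductor-like model of acetonitrile has 15.6 kcal/mol, a distance of 0.5 kcal/mol, inside the margin; the barrier in the gas phase, left as it is, lies 1.5 kcal/mol from the value computed in the conductor-like model of acetonitrile.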